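Which of all these numbers is really the barrier of this step?

Let us begin with the step as drawn: `CC(=O)/[CH:1]=[N+:6](/C)[O-:5].CC(=O)OCC[C:4]#[CH:2]>>CC(=O)OCC[C:4]1=[CH:2][C@H:1](C(C)=O)[N:6](C)[O:5]1`. C1 carries an acetyl group and a double bond to N6. N6 carries a methyl group and O5, with a positive formal charge on N6 and a negative one on O5. In the other molecule, C2 is the terminal alkyne carbon with its hydrogen, and C4 carries a two-carbon chain that ends in an acetate ester. Two bonds form, C1-C2 and O5-C4, while C1-N6 drops to a single bond and C2-C4 drops to a double bond. The product has a five-membered ring.

As drawn, from left to right, this step is a 1,3-dipolar cycloaddition of a nitrone to an alkyne.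

What is open? How high does the saddle point stand, and does that height change with the kind of energy? Where does the count begin?

Unless the sentence names something else, read every energy as electronic energy at ωB97M-V/def2-TZVP on geometries from B3LYP-D3(BJ)/def2-SVP in the gas phase and every barrier as measured from the separated molecules. The saddle point carries a barrier of 9.2 kcal/mol at ωB97M-V/def2-TZVP//B3LYP-D3(BJ)/def2-SVP in the gas phase, in electronic energy, above the separated molecules. Now let us go through the kinds of energy one at a time. Zero-point energy brings a barrier of 10.2 kcal/mol at ωB97M-V/def2-TZVP//B3LYP-D3(BJ)/def2-SVP in the gas phase, in electronic energy with zero-point energy, above the separated molecules. Enthalpy comes next, with a barrier of 9.7 kcal/mol at ωB97M-V/def2-TZVP//B3LYP-D3(BJ)/def2-SVP in the gas phase, in enthalpy, above the separated molecules. Free energy gives a barrier of 23.7 kcal/mol at ωB97M-V/def2-TZVP//B3LYP-D3(BJ)/def2-SVP in the gas phase, in free energy (harmonic, 1 atm), above the separated molecules.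

The vibrations can also be treated another way. The treatment of low modes after Grimme gives each vibration an entropy between that of a harmonic oscillator and that of a free rotor, the softer the vibration the closer to the rotor, while zero-point energy and enthalpy stay harmonic. This treatment yields a barrier of 24.5 kcal/mol at ωB97M-V/def2-TZVP//B3LYP-D3(BJ)/def2-SVP in the gas phase, in free energy (low modes after Grimme, 1 atm), above the separated molecules.

The standard state is one more choice. With the other standard state, the harmonic treatment comes to a barrier of 21.8 kcal/mol at ωB97M-V/def2-TZVP//B3LYP-D3(BJ)/def2-SVP in the gas phase, in free energy (harmonic, 1 M), above the separated molecules. The Grimme treatment comes to a barrier of 22.6 kcal/mol at ωB97M-V/def2-TZVP//B3LYP-D3(BJ)/def2-SVP in the gas phase, in free energy (low modes after Grimme, 1 M), above the separated molecules.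

Until now every count began at the separated molecules. The two partners also form a complex, and a count can begin there. From that complex, the calculation gives a barrier of 18.2 kcal/mol at ωB97M-V/def2-TZVP//B3LYP-D3(BJ)/def2-SVP in the gas phase, in electronic energy, above the complex of the two partners. The Grimme treatment of free energy gives a barrier of 19.4 kcal/mol at ωB97M-V/def2-TZVP//B3LYP-D3(BJ)/def2-SVP in the gas phase, in free energy (low modes after Grimme, 1 atm), above the complex of the two partners.

How far apart do the two zeros lie? Counted from the complex of the two partners the barrier in electronic energy at B3LYP-D3(BJ)/def2-SVP in the gas phase is 12.3 kcal/mol higher than counted from the separated molecules. Keep basis-set superposition in mind: with a double-zeta basis, partners that sit close use each other's basis functions, so the complex and the saddle point both come out a few kcal/mol too low relative to the separated molecules.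

Where does the step lead? The step has a reaction energy of -38.4 kcal/mol at B3LYP-D3(BJ)/def2-SVP in the gas phase, in electronic energy, between the minima at the two ends of the path. The same path also has a reaction energy of -43.7 kcal/mol at ωB97M-V/def2-TZVP//B3LYP-D3(BJ)/def2-SVP in the gas phase, in electronic energy, between the minima at the two ends of the path.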